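The bonds to make and break can be read straight off `CC/[CH:8]=[CH:2]/[CH2:1][O:9][C:3]#[N:7]>>CC[C@H:8]([CH:2]=[CH2:1])[N:7]=[C:3]=[O:9]`: N7-C8 has to form and O9-C1 has to break. As drawn, from left to right, this step is a [3,3]-sigmatropic rearrangement of an allylic cyanate or thiocyanate to an isocyanate or isothiocyanate.

The starting material is a small open-chain molecule with no ring anywhere in it. At one end, an ethyl group stands on C8, and C8 is joined by a double bond to C2. Each of these two alkene carbons carries one hydrogen. C2 is then bonded to C1, a methylene carbon that holds O9. O9 in turn holds the cyano group, in which C3 is triple-bonded to N7, the terminal atom of the chain. The ethyl group is the only substituent at the reacting atoms, and none of its bonds is among those that change. The chain from C8 through C2, C1, O9 and C3 to N7 runs over six atoms, and its two ends, C8 and N7, are the pair to be joined. At the saddle point, these six reacting atoms form a ring.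

Four further bonds change order in the same step. C2-C8 drops to a single bond, while C1-C2 rises to a double bond. N7-C3 drops to a double bond, while C3-O9 rises to a double bond.

The product is an open-chain isocyanate with a terminal vinyl group. C8 now bears hydrogen, the ethyl group, that vinyl group and N7, which makes it a stereocentre, drawn here as one enantiomer.

Geometries from B3LYP-D3(BJ)/def2-SVP; on them electronic energies in the gas phase, barriers from the reactant at its lowest located minimum. The barrier of this step: 14.9 kcal/mol at B3LYP/def2-SVP; 12.7 kcal/mol at B3LYP-D3(BJ)/def2-SVP; the move, -2.2 kcal/mol. For that change the class's median is -1.8 kcal/mol over 165 steps computed alike; eight of ten lie between -2.7 kcal/mol and -0.8 kcal/mol; this step lies inside that span. A next step of this class computed alike: its barrier at B3LYP/def2-SVP plus the class's median, give or take 1.0 kcal/mol, is what to expect at B3LYP-D3(BJ)/def2-SVP: it held in eight of ten or more of these steps. Held against this step: the sum, 13.1 kcal/mol, lies 0.4 kcal/mol from the barrier at B3LYP-D3(BJ)/def2-SVP, 12.7 kcal/mol: inside the allowance.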